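Looking at `C/[C:7](O)=[C:3](\C)[C:9](=O)[CH:6]=O` next to `C[C:7](O)([CH:6]=O)[C:3](C)=[C:9]=O`, the forecaster thought of a formyl group shifting from one terminus of a three-carbon unit to the other. Reading the labels myself: the aldehyde carbon C6 is bonded to the ketone carbon C9 in the reactant and to C7 in the product. C7 carries the hydroxyl group and a methyl group on both sides. So C9-C6 breaks and C7-C6 forms. In the reactant C7-C3 is drawn double, and it drops to a single bond in the product. C9-C3 is drawn single in the reactant, and it rises to a double bond in the product, where C9 sits in a ketene unit. No hydrogen changes its place between the two drawings. The four reacting atoms C6, C7, C3 and C9 form a ring of four at the transition state.

Now the forecaster's reasoning, kept brief. The forecaster pictured C6 bridging both termini at once in that small ring. It reasoned that such a bridged arrangement would be electronically costly and could not adjust its geometry for relief. The forecaster thought the hydroxyl group would help somewhat by pushing electron density toward C3 and on to C9. It reasoned that the methyl groups would stabilise developing cationic character at C7 and the growing ketene. The forecaster argued that the product would give up the conjugation of the enol with two carbonyl groups, so it expected the product above the reactant and a costly climb. For the geometry, the forecaster reasoned that breaking and forming should be coupled through the same ring. The forecaster expected two partial bonds of almost equal length, with the breaking one somewhat the shorter, and it judged the transition state to be central.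

Next, what the calculation gives. Geometry comes ahead of the energies in these notes. The saddle point shows lengths of 2.18 Å for C7-C6 and 1.89 Å for C9-C6 at the transition state. A note on definitions: bond orders are Wiberg bond orders in the IAO basis and charges are IAO charges, at B3LYP-D3(BJ)/def2-SVP on the data set's geometries. The calculation gives C7-C6 with a bond order of 0.28 at the transition state and C9-C6 with a bond order of 0.47. The two backbone bonds come out as C9-C3 with a bond order of 1.49 and C7-C3 with a bond order of 1.08. On how far each has changed: C7-C6 stands at 30% of its change in bond order, and C9-C6 stands at 51% of its change in bond order. For both at once, on average the two forming and breaking bonds stand at 41% of their change in bond order. The calculation also gives a synchronicity of 0.74 at the transition state. The charges in the ring are 0.13 e on C6 at the transition state, 0.32 e on C9 and 0.34 e on C7.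

For the energies, a convention to keep in mind: what follows is electronic energy at B3LYP-D3/TZVP in the gas phase wherever nothing else is named, with each barrier counted from the reactant as the data set optimised it on its own. The RGD1 data set reports no path followed from this saddle point at a DFT level; it assigned the saddle point to this reaction with a trained classifier; the energies, at B3LYP-D3/TZVP, are the set's own, and the bond orders and charges are ours, at B3LYP-D3(BJ)/def2-SVP on the set's geometries. The calculation gives a 69.6 kcal/mol barrier in electronic energy at B3LYP-D3/TZVP in the gas phase (above the reactant as the data set optimised it on its own). For the two sides it gives a reaction energy in electronic energy at B3LYP-D3/TZVP in the gas phase (between the molecules of the two sides, each as the data set optimised it on its own) that comes to 14.3 kcal/mol. The way back has a 55.3 kcal/mol reverse barrier in electronic energy at B3LYP-D3/TZVP in the gas phase (above the product as the data set optimised it on its own).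

Verdicts, item by item. On the forming bond: the blind forecast of 2.10 Å for C7-C6 at the transition state came out 0.08 Å too short, which counts as a hit. On the breaking bond: the forecast of 2.02 Å for C9-C6 came out 0.13 Å too long, which counts as a hit. On the position of the transition state: the blind forecast that the transition state would be central holds: this is a central transition state. On the barrier: the blind forecast of 45.0 kcal/mol for the barrier in electronic energy at B3LYP-D3/TZVP in the gas phase (above the reactant as the data set optimised it on its own) came out 24.6 kcal/mol too low.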